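Which bonds have to be made and broken in `C/[CH:5]=[CH:4]/[CH:9]=[CH:7]/Cl.COC(=O)OC[CH:3]=[O:2]>>COC(=O)OC[C@H:3]1[C@@H:5](C)[CH:4]=[CH:9][C@@H:7](Cl)[O:2]1`? C5-C3 forms, joining the carbon that bears the methyl group to the carbonyl carbon. C7-O2 forms, joining the carbon that bears chlorine to the carbonyl oxygen. C3-O2 drops to a single bond. C5-C4 and C9-C7 each drop to a single bond, and C4-C9 rises to a double bond. As drawn, no bond of either molecule comes apart, and the product holds a ring of six atoms: C3, C5, C4, C9, C7 and O2. The step drawn here, read from left to right, is a hetero-Diels-Alder reaction of a diene with a heterodienophile.

A sceptic next asks where the structures come from. The saddle point and the minima on both sides were optimised at B3LYP-D3(BJ)/def2-SVP. At that saddle point the reacting atoms form a ring of six atoms, and the arrangement is endo. Every other level here is a single point on those same geometries. Two questions stay open. How high is the barrier at each level? And how far does each number stand from that of the geometry's own level?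

Energies are given in electronic energy at B3LYP-D3(BJ)/def2-SVP in the gas phase and a barrier is counted from the separated molecules, unless something else is named. The calculation gives a barrier of 16.0 kcal/mol in electronic energy above the separated molecules at B3LYP-D3(BJ)/def2-SVP in the gas phase. What does a single point on these structures bring? The first one yields a barrier of 21.0 kcal/mol in electronic energy above the separated molecules at M06-2X/6-311+G(d,p)//B3LYP-D3(BJ)/def2-SVP in the gas phase. The second yields a barrier of 14.5 kcal/mol in electronic energy above the separated molecules at PBE0-D3(BJ)/def2-SVP//B3LYP-D3(BJ)/def2-SVP in the gas phase. The third comes out with a barrier of 19.8 kcal/mol in electronic energy above the separated molecules at ωB97X-D/def2-SVP//B3LYP-D3(BJ)/def2-SVP in the gas phase.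

What of the two ends of the step? On the geometry's own footing stands a -29.7 kcal/mol reaction energy in electronic energy between the separate, relaxed molecules of the two sides at B3LYP-D3(BJ)/def2-SVP in the gas phase. The first single point on the minima brings a -31.3 kcal/mol reaction energy in electronic energy between the separate, relaxed molecules of the two sides at M06-2X/6-311+G(d,p)//B3LYP-D3(BJ)/def2-SVP in the gas phase. The second brings a -36.7 kcal/mol reaction energy in electronic energy between the separate, relaxed molecules of the two sides at PBE0-D3(BJ)/def2-SVP//B3LYP-D3(BJ)/def2-SVP in the gas phase. The third brings a -34.4 kcal/mol reaction energy in electronic energy between the separate, relaxed molecules of the two sides at ωB97X-D/def2-SVP//B3LYP-D3(BJ)/def2-SVP in the gas phase.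

How far, then, does each barrier stand from the reference? Taking the single points in the same order, with B3LYP-D3(BJ)/def2-SVP as the reference, M06-2X/6-311+G(d,p)//B3LYP-D3(BJ)/def2-SVP gives a barrier, counted from the separated molecules, that is 5.0 kcal/mol higher, in electronic energy in the gas phase. For the second, with B3LYP-D3(BJ)/def2-SVP as the reference, PBE0-D3(BJ)/def2-SVP//B3LYP-D3(BJ)/def2-SVP gives a barrier, counted from the separated molecules, that is 1.5 kcal/mol lower, in electronic energy in the gas phase. That leaves the third, where with B3LYP-D3(BJ)/def2-SVP as the reference, ωB97X-D/def2-SVP//B3LYP-D3(BJ)/def2-SVP gives a barrier, counted from the separated molecules, that is 3.8 kcal/mol higher, in electronic energy in the gas phase.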